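`[H]/[O+:3]=[C-:6]/[CH:4](C)[CH:2](N)N=C`

Bonds to keep straight: C2-C6 forms and C2-C4 breaks. The starting structure is `[H]/[O+:3]=[C-:6]/[CH:4](C)[CH:2](N)N=C`. C6 is drawn with a negative formal charge and O3 with a positive one, and C6 is bonded to C4 only, apart from O3. C4 carries a methyl group and C2; C2 carries the amino group and the imine nitrogen. In the product `C=N[CH:2](N)/[C:6]([OH:3])=[CH:4]\C`, C2 with both its nitrogen groups sits on C6, the formal charges are gone, C6-O3 drops to a single bond and C6-C4 rises to a double bond. So the whole C2 group moves from C4 to its neighbour C6. At the transition state the reacting atoms C2, C4 and C6 form a ring of three atoms.

Open questions: how high is the barrier for this shift, and what does that barrier come to in time?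

Convention for my later self: what follows is free energy (low modes after Grimme, 1 M) at ωB97M-V/def2-TZVP on geometries from B3LYP-D3(BJ)/def2-SVP in the gas phase wherever nothing else is named, with each barrier counted from the minimum at the reactant end of the path. For the shift the calculation finds a 33.4 kcal/mol barrier in free energy (low modes after Grimme, 1 M) above the minimum at the reactant end of the path at ωB97M-V/def2-TZVP//B3LYP-D3(BJ)/def2-SVP in the gas phase.

What the two derived quantities are. The rate constant is what transition state theory gives for a free-energy barrier at one stated temperature, for the gas phase. The half-life is the time after which half of the starting molecules are left at that rate constant; only one molecule reacts here, so no concentration enters.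

Transition state theory turns the barrier into an Eyring rate constant of 1.9 x 10^-6 s-1 at 393 K (120 °C), from the free energy (low modes after Grimme, 1 M) barrier carried to that temperature. That rate constant yields a half-life of 4.3 d at 393 K (120 °C), from the free energy (low modes after Grimme, 1 M) barrier carried to that temperature. This is a time counted in days. Caution before trusting either figure:

None of these times is sharper than the barrier behind it, and a barrier at this level may be off by 3 to 5 kcal/mol, which at room temperature is a factor of about 160 to 4,600 in rate.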